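In `N[C:6](CC[CH3:2])=[O:3]` the carbonyl carbon C6 carries an amino group, the oxygen O3 and a three-carbon chain. The chain ends in the methyl carbon C2, which bears H2. Two methylene groups stand between C6 and C2.

What has to happen to reach `N[C:6]1([OH:3])CC[CH2:2]1`? C2-C6 forms, so a ring closes, and the ring of the drawn product counts four carbon atoms. O3-H2 forms while C2-H2 breaks: the hydrogen passes from the end of the chain to the oxygen. C6-O3 drops to a single bond, and C6 ends up holding the amino group and a hydroxyl group side by side.

Which atoms take part at the saddle point? They are C2, H2, O3 and C6, and at the saddle point these reacting atoms form a ring of four atoms. The saddle point and the minima on both sides of it were optimised at B3LYP-D3(BJ)/def2-SVP; every other level named below is a single point on those structures.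

How high is the barrier of this step, and what does each of the other levels make of it? A convention comes before any energy: what follows is electronic energy at B3LYP-D3(BJ)/def2-SVP in the gas phase wherever nothing else is named, with each barrier counted from the minimum at the reactant end of the path.

With the geometry's own level, the calculation finds a barrier in electronic energy above the minimum at the reactant end of the path at B3LYP-D3(BJ)/def2-SVP in the gas phase that comes to 86.1 kcal/mol.

What remains once the dispersion term is left out? The single points then yield a barrier in electronic energy above the minimum at the reactant end of the path at B3LYP/def2-SVP//B3LYP-D3(BJ)/def2-SVP in the gas phase that comes to 87.0 kcal/mol.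

What about the two levels with the triple-zeta basis set? For the one, the step has a barrier in electronic energy above the minimum at the reactant end of the path at M06-2X/def2-TZVP//B3LYP-D3(BJ)/def2-SVP in the gas phase that comes to 87.8 kcal/mol. For the other, it has a barrier in electronic energy above the minimum at the reactant end of the path at ωB97M-V/def2-TZVP//B3LYP-D3(BJ)/def2-SVP in the gas phase that comes to 86.6 kcal/mol.

Where does the product minimum lie against the reactant minimum? The optimised structures are separated by a 40.2 kcal/mol reaction energy in electronic energy between the minima at the two ends of the path at B3LYP-D3(BJ)/def2-SVP in the gas phase. With the dispersion term removed, the result is a 40.9 kcal/mol reaction energy in electronic energy between the minima at the two ends of the path at B3LYP/def2-SVP//B3LYP-D3(BJ)/def2-SVP in the gas phase. The third level in the series has a 35.0 kcal/mol reaction energy in electronic energy between the minima at the two ends of the path at M06-2X/def2-TZVP//B3LYP-D3(BJ)/def2-SVP in the gas phase, and the fourth has a 35.0 kcal/mol reaction energy in electronic energy between the minima at the two ends of the path at ωB97M-V/def2-TZVP//B3LYP-D3(BJ)/def2-SVP in the gas phase.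

Now the shifts of the barrier against the geometry's own level, in the same order. As for the dispersion term, at B3LYP-D3(BJ)/def2-SVP, in electronic energy, the D3(BJ) dispersion term moves the barrier, counted from the minimum at the reactant end of the path, by 0.9 kcal/mol, which counts as about the same.

Going from B3LYP-D3(BJ)/def2-SVP to M06-2X/def2-TZVP//B3LYP-D3(BJ)/def2-SVP, in electronic energy in the gas phase, raises the barrier, counted from the minimum at the reactant end of the path, by 1.8 kcal/mol.

Going from B3LYP-D3(BJ)/def2-SVP to ωB97M-V/def2-TZVP//B3LYP-D3(BJ)/def2-SVP, in electronic energy in the gas phase, moves the barrier, counted from the minimum at the reactant end of the path, by 0.5 kcal/mol, which counts as about the same.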